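`C[N:1]=[N+:7]=[N-:6].CN(C)C(=O)[CH:3]=[CH2:8]`

Trust nothing that is not drawn, and begin with the drawing. A methyl group sits on N1, at one end of the chain N1, N7, N6. N7 carries the formal positive charge, and N6, at the other end, carries the formal negative charge and bears no group. In the other molecule the carbonyl carbon of a dimethylamide group sits on C3, and C8, next to C3, is a bare methylene end. The step as drawn is `C[N:1]=[N+:7]=[N-:6].CN(C)C(=O)[CH:3]=[CH2:8]>>CN(C)C(=O)[C@@H:3]1[N:6]=[N:7][N:1](C)[CH2:8]1`. As drawn, from left to right, this step is a 1,3-dipolar cycloaddition of an azide to an alkene.

Now read the product side atom by atom. N1 keeps its methyl group and is joined to C8. N6 is joined to C3, which keeps the dimethylamide group. Two bonds form, N1-C8 and N6-C3, and a ring of five atoms closes: C3, N6, N7, N1, C8. C8-C3 drops to a single bond, and so does N1-N7. N7-N6 is drawn double on both sides. For distances and energies the drawing is silent.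

Every claim needs its terms, and these are the terms here: the setting, unless another is named: electronic energy, B3LYP-D3(BJ)/def2-SVP, the gas phase, with a barrier measured from the complex of the two partners. The charges are IAO charges and the bond orders are of Wiberg's kind, in the IAO basis. In the calculation, the path runs in one stage.

Now the distances, asked for atom by atom: how far does N1 stand from C8, and N6 from C3, near the start of the stretch in which the bonds change? 2% into the stretch of the path in which the bonds change, the electronic energy at B3LYP-D3(BJ)/def2-SVP in the gas phase stands at 7.9 kcal/mol above the complex of the two partners; N1-C8 is 2.50 Å long (bond order 0.07), N6-C3 is 2.68 Å long (0.04).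

A sceptic wants the saddle point located and not assumed: where does the transition state lie? The transition state lies at 43% of the stretch of the path in which the bonds change.

How high is it, and does a second level of theory give the same height? The calculation gives a 17.6 kcal/mol barrier in electronic energy above the complex of the two partners at B3LYP-D3(BJ)/def2-SVP in the gas phase, and beside it stands a 20.2 kcal/mol barrier in electronic energy above the complex of the two partners at ωB97M-V/def2-TZVP//B3LYP-D3(BJ)/def2-SVP in the gas phase.

How far have the two forming bonds come there, judged by their bond orders? The two forming bonds have made 35% of their change in bond order at the transition state, on average: by that measure (under 40% early, over 60% late) it is early; where it lies on the way, in per cent of the stretch, is another measure.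

Then check the atoms themselves, C8 against N1 and C3 against N6: how long are N1-C8 and N6-C3 at that saddle point, and what bond orders do they carry? 43% into the stretch of the path in which the bonds change, the electronic energy at B3LYP-D3(BJ)/def2-SVP in the gas phase stands at 17.6 kcal/mol above the complex of the two partners; N1-C8 is 2.04 Å long (bond order 0.39), N6-C3 is 2.27 Å long (0.30). The path goes on beyond the point at 43% of that stretch: the energy there is still 39.4 kcal/mol above the minimum at the product end of the path. The step as a whole comes out with a -21.8 kcal/mol reaction energy in electronic energy between the minima at the two ends of the path at B3LYP-D3(BJ)/def2-SVP in the gas phase.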